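Which bonds have to be made and broken between the labelled atoms of `C1COC(/[CH:2]=[CH:6]/[CH:1]=[CH:5]\[CH:7]=[CH2:3])O1>>C1COC([C@H:2]2[CH2:3][CH:7]=[CH:5][CH:1]=[CH:6]2)O1`? The step drawn here, read from left to right, is a 6 pi electrocyclic ring closure. Start with the bond that has to be made: C3-C2, the one new sigma bond of the step. Which bond has to be broken outright? None: every other change is a change of order along the carbon chain. Walk along the reactant and you meet six carbons in a row: C2, C6, C1, C5, C7, C3. The double bonds are drawn at C6-C2, C5-C1 and C3-C7, the single bonds at C1-C6 and C7-C5, so this is an open-chain triene. What sits at its two ends? C3 is a methylene end, with two hydrogens. C2 carries one hydrogen and a dioxolane ring, a five-membered cyclic acetal, joined through the carbon between its two oxygens. The four inner carbons, C6, C1, C5 and C7, carry one hydrogen each. How are the double bonds drawn? C6-C2 is trans, with the acetal carbon and C1 on opposite sides, and C5-C1 is cis, with C6 and C7 on the same side. Now the changes. C6-C2, C5-C1 and C3-C7 each drop to a single bond, while C1-C6 and C7-C5 each rise to a double bond. What is new in the product? A six-membered carbon ring, closed by C3-C2, in which C3 is a ring methylene and C2 is a stereocentre bearing hydrogen and the acetal carbon. Gas phase, electronic energies, barriers from the reactant at its lowest located minimum; the geometries come from B3LYP-D3(BJ)/def2-SVP. -0.3 kcal/mol: by so much this step's barrier moves from M06-2X/def2-TZVP, 29.9 kcal/mol, to ωB97M-V/def2-TZVP, 29.6 kcal/mol. That move has a median of -0.4 kcal/mol in its class (171 steps computed alike) and runs from -1.0 kcal/mol to +0.2 kcal/mol in eight of ten: this step lies inside that span. A small median move, -0.4 kcal/mol: what counts on a next step of this class computed alike is the allowance, 0.6 kcal/mol around the barrier at M06-2X/def2-TZVP with the median added: it held in eight of ten or more of these steps. For this step too the sum came within the allowance: 29.5 kcal/mol, 0.1 kcal/mol from its barrier at ωB97M-V/def2-TZVP; with nothing added the two barriers lie 0.3 kcal/mol apart; this step is itself among the 171 steps counted.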